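`c1ccc(O[C:1](/[CH:7]=[CH:8]\[CH:2]=[CH2:5])=[CH2:9])cc1>>c1ccc(O[C:1]2=[CH:7][CH:8]=[CH:2][CH2:5][CH2:9]2)cc1`

`CC(=O)N[C:1](/[CH:7]=[CH:8]\[CH:2]=[CH2:5])=[CH2:9]>>CC(=O)N[C:1]1=[CH:7][CH:8]=[CH:2][CH2:5][CH2:9]1`

One class holds both reactions shown: taken from left to right as drawn, either one is a 6 pi electrocyclic ring closure.

Both reactions share one carbon skeleton, and the same change happens to it. On the left-hand side of the phenoxy member and of the acetamido member stands an open chain of six carbons with three double bonds, each separated from the next by one single bond. On the right-hand side of each stands a six-membered carbon ring with two double bonds. The new bond is C5-C9, which closes the ring between the two methylene ends of the chain. C1-C9 drops to a single bond, C8-C7 drops to a single bond, and C5-C2 drops to a single bond. C7-C1 rises to a double bond, and C2-C8 rises to a double bond. No pair of bonded atoms on the left-hand side comes apart on the right-hand side.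

The one group that is changed sits on C1: a phenoxy group, joined through its oxygen, in the phenoxy member, and an acetamido group, joined through its nitrogen, in the acetamido member. C1 is an atom whose bonds change, and the group stands directly on it on both sides. On the right-hand side C1 is a ring carbon next to C9, one of the two atoms of the new bond.

The level B3LYP-D3(BJ)/def2-SVP and electronic energy are common to the four reaction energies; right-hand side less left-hand side, taken between the reactant and the product, each at its lowest located minimum: that is either member's reaction energy; lower means more negative or less positive, and a lower member is named only where the two differ by more than 1.0 kcal/mol; structures are not part of the comparison: reactants and products are the gas-phase ones in both media.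

The phenoxy member has a reaction energy of -19.0 kcal/mol in the gas phase, the acetamido member one of -21.3 kcal/mol, so that the acetamido member lies 2.3 kcal/mol lower.

Taken in a conductor-like polarizable continuum model of acetonitrile, the reaction energy is -18.7 kcal/mol in the phenoxy member's case and -21.9 kcal/mol in the acetamido member's: a difference of 3.2 kcal/mol, and the acetamido member lies lower.

The acetamido member's reaction energy less the phenoxy member's equals the energy of an exchange on paper, in which the acetamido member's reaction runs forwards and the phenoxy member's backwards.

The step from the gas phase to the conductor-like model of acetonitrile changes the reaction energy of the phenoxy member by +0.3 kcal/mol and that of the acetamido member by -0.6 kcal/mol; the difference reads -2.3 kcal/mol in the gas phase and -3.2 kcal/mol in the conductor-like model of acetonitrile and so changes by 0.9 kcal/mol.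

The count for this class covers 108 pairs built from 88 reactions: this change of medium shifts a reaction energy by 0.4 kcal/mol and the difference within a pair by 0.2 kcal/mol, median sizes; in eight pairs out of ten the difference changes by at most 0.6 kcal/mol; a lower member can be named in the gas phase in 81 pairs: in the conductor-like model of acetonitrile the same member is lower in 73, the other in none, and the call is too close in 8; that count includes this pair.

If the pair is a new one of this class, carry the difference in the gas phase over unchanged; eight times out of ten the difference in the conductor-like model of acetonitrile lies within 0.6 kcal/mol of that; in 73 of the 81 ranked pairs the lower member stays the same; one reaction energy alone shifts by 0.4 kcal/mol in the median, at least double the 0.2 kcal/mol of a difference; whether the continuum model is right in itself, these counts do not say.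

This pair: a change of 0.9 kcal/mol in the difference, outside the 0.6 kcal/mol that covers eight pairs in ten; the acetamido member stays the lower member, in the gas phase and in the conductor-like model of acetonitrile.

How often such an estimate holds was counted on some computed cases of the class; for further cases it may hold less often.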